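I start with what the forecaster could see: the structures, the bonds that change, the level and the medium. It saw no number from the calculation. I look at the same drawing. The reactant `C[C@:9]1(C2OCCO2)[CH2:2][C:4](=O)[O:3]1` holds a four-membered ring. The ring atoms are C9, C2, C4 and O3. C9 carries a methyl group and a dioxolane ring. C2 is a methylene. C4 is the carbonyl carbon. The products are `[CH2:2]=[C:9](C)C1OCCO1` and `O=[C:4]=[O:3]`. C2-C4 breaks. C9-O3 breaks. C2-C9 rises to a double bond. O3-C4 rises to a double bond.

Now the forecaster's line of thought. The forecaster reasoned that the tertiary carbon C9 would hold the weaker bond to oxygen. It reasoned that stretching C9-O3 would build positive charge on C9. It expected the methyl group to stabilize that charge. It expected the oxygen to pick up negative charge. The forecaster thought the two acetal oxygens would damp the effect at C9 only slightly. The forecaster concluded that C9-O3 should run ahead. It pictured C2-C4 as less polarized. It expected C2-C4 to stretch to a lesser degree. The forecaster argued that two sigma bonds would have to weaken at once. It thought the tertiary substitution at C9 should bring the barrier under that of unsubstituted rings of this kind. It judged that both bonds would be clearly elongated with the new pi bonds only partly formed. It concluded that the transition state would be central.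

Now the calculation, one item at a time. I take the lengths and begin with the bond to the carbonyl carbon. The optimised structures have C2-C4 at 1.52 Å at the reactant end of the path and C2-C4 at 1.76 Å at the transition state. The forecast of 1.95 Å for C2-C4 was 0.19 Å too long.

Next is the bond at the tertiary carbon. The same structures have C9-O3 at 1.48 Å at the reactant end of the path and C9-O3 at 2.21 Å at the transition state. The forecast of 2.10 Å for C9-O3 was 0.11 Å too short, which counts as a hit.

I leave the lengths. I want to know how far each bond has come. By bond order is meant the Wiberg bond order in the IAO basis, by charge the IAO charge, at B3LYP-D3(BJ)/def2-SVP. Two of the four bonds are losing order, and two are gaining it. The breaking pair shows C2-C4 with a bond order of 0.58 at the transition state and C9-O3 with a bond order of 0.15. The other pair shows C2-C9 with a bond order of 1.25 and O3-C4 with a bond order of 1.47. C2-C4 has covered 39% of the way to its product bond order. C9-O3 has covered 83% of the way to its product bond order. On average the two breaking bonds stand at 61% of their change in bond order. The whole step carries a synchronicity of 0.64 at the transition state. The path runs in one stage. The blind forecast that the transition state would be central does not hold: the transition state is late.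

Energy is the one thing left. I go in a fixed sequence: the overall balance, then the medium, then the functional. For the energies, barriers are counted from the minimum at the reactant end of the path; unless something else is named they are given in electronic energy, in the gas phase, at ωB97M-V/def2-TZVP//B3LYP-D3(BJ)/def2-SVP. The step comes out with a -7.1 kcal/mol reaction energy in electronic energy between the minima at the two ends of the path at ωB97M-V/def2-TZVP//B3LYP-D3(BJ)/def2-SVP in the gas phase. Now the medium, polar and then apolar. Going from the gas phase to a conductor-like polarizable continuum model of acetonitrile at B3LYP-D3(BJ)/def2-SVP, in electronic energy, lowers the barrier, counted from the reactant at its lowest located minimum, by 2.4 kcal/mol. Going from the gas phase to a conductor-like polarizable continuum model of toluene at B3LYP-D3(BJ)/def2-SVP, in electronic energy, lowers the barrier, counted from the reactant at its lowest located minimum, by 1.2 kcal/mol. I turn to the functionals. The barrier in electronic energy above the minimum at the reactant end of the path in the gas phase, always with the saddle point and the minima on both sides as optimised at B3LYP-D3(BJ)/def2-SVP, comes to 34.8 kcal/mol at B3LYP-D3(BJ)/def2-SVP, 32.2 kcal/mol at B3LYP-D3(BJ)/def2-TZVP, 40.0 kcal/mol at M06-2X/6-311+G(d,p), 37.8 kcal/mol at PBE0-D3(BJ)/def2-TZVP and 40.1 kcal/mol at ωB97M-V/def2-TZVP. The blind forecast of 38.0 kcal/mol for the barrier in electronic energy above the minimum at the reactant end of the path at ωB97M-V/def2-TZVP//B3LYP-D3(BJ)/def2-SVP in the gas phase was 2.1 kcal/mol too low.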